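Question: for the ring closure `[H]/N=C/[NH:7]/[CH:3]=[C:4](\C)C=C>>[H]/N=C/[N@H+:7]1[CH-:3][C@@:4]1(C)C=C`, describe how the bond changes proceed along the computed path, locate the transition state and give the barrier.

Answer. The one bond to be made is N7-C4, a new bond between the nitrogen of the chain and the substituted alkene carbon. In the drawn structures no bond breaks. C4-C3, drawn double in the reactant, drops to a single bond in the product. The reactant `[H]/N=C/[NH:7]/[CH:3]=[C:4](\C)C=C` is an open chain. N7 carries a hydrogen, the imine-bearing carbon on one side and C3 on the other. C3 is doubly bonded to C4, and C4 bears a methyl group and a vinyl group. N7 is already joined to C3, and C3 to C4, so the new bond closes a ring of three atoms, made up of N7, C3 and C4. In the product `[H]/N=C/[N@H+:7]1[CH-:3][C@@:4]1(C)C=C` the ring nitrogen keeps its hydrogen and carries a formal positive charge. C3 keeps its hydrogen and carries a formal negative charge. C4 keeps its methyl group and its vinyl group. The reacting atoms at the transition state are the same three that make up the ring.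

Three things are open. How far apart are N7 and C4 at the points along the path, and how much of a bond is there between them? Where on the path does the transition state lie? How high is the barrier?

Two conventions come before any number. For the bonding, bond orders are Wiberg bond orders in the IAO basis. For the energies, barriers are counted from the minimum at the reactant end of the path; unless something else is named they are given in electronic energy, in the gas phase, at B3LYP-D3(BJ)/def2-SVP.

The thing to watch throughout is the distance between the nitrogen and the alkene carbon it attacks, with the bond order that goes with it. Near the reactant end of the stretch the calculation gives the following state of the molecule: at 21% of the stretch of the path in which the bonds change the electronic energy at B3LYP-D3(BJ)/def2-SVP in the gas phase is 71.9 kcal/mol above the minimum at the reactant end of the path, with N7-C4 at 2.01 Å (bond order 0.19).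

The next thing to ask is where the new bond reaches the midpoint of its change. By the computed bond orders, N7-C4 is half changed at 53% of the stretch of the path in which the bonds change.

Where is the top of the path, relative to that? According to the calculation, the transition state lies at 67% of that stretch. As a verdict on its position, judged by how far the bond changes have come, the transition state is late. Is there any pause or second phase on the way? The calculation finds that the path has a single stage.

Beyond the top, the same distance and bond order are to be read again, now with the three-membered ring close to its product form. There the calculation shows that at 96% of the stretch of the path in which the bonds change the electronic energy at B3LYP-D3(BJ)/def2-SVP in the gas phase is 80.6 kcal/mol above the minimum at the reactant end of the path, with N7-C4 at 1.60 Å (bond order 0.75).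

What remains is the height of the top itself. For the path's own geometry level the calculation gives a barrier of 82.9 kcal/mol in electronic energy above the minimum at the reactant end of the path at B3LYP-D3(BJ)/def2-SVP in the gas phase. The second level, applied to the same geometries, gives a barrier of 78.4 kcal/mol in electronic energy above the minimum at the reactant end of the path at ωB97M-V/def2-TZVP//B3LYP-D3(BJ)/def2-SVP in the gas phase.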